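Start at the reactant end of the path, where no bond has started to change yet. The step as drawn is `CC[C@@:5]1(c2cc(F)cc(F)c2)[CH2:2][C:1](=O)[O:7]1>>CC[C:5](c1cc(F)cc(F)c1)=[O:7].O=[C:1]=[CH2:2]`. The step drawn here, read from left to right, is a [2+2] cycloreversion of a beta-lactone to a ketene and a carbonyl compound.

I read the left side the way I read any substrate on a route, going round the ring atom by atom. The reactant `CC[C@@:5]1(c2cc(F)cc(F)c2)[CH2:2][C:1](=O)[O:7]1` is built on a four-membered ring with one oxygen in it. C1 is the carbonyl carbon of the lactone: it carries its own carbonyl oxygen outside the ring, and inside the ring it is joined to O7 and to C2. C2 is a plain methylene carbon, with two hydrogens and no other group on it. C2 is joined to C5, and C5 closes the ring back to O7. O7 is the ring oxygen, with C1 and C5 as its two neighbours.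

The substituents stand on C5. That carbon carries an ethyl group and a phenyl ring with two fluorines, each of them meta to the point where the phenyl ring joins C5. With O7 and C2, that makes four different groups on C5, and the structure as drawn gives this carbon a defined configuration.

Now the right side. There are two molecules, the ketone `CC[C:5](=[O:7])c1cc(F)cc(F)c1` and the ketene `[CH2:2]=[C:1]=O`, so the ring has to come apart across two of its four bonds. C2-C5 breaks. O7-C1 breaks. No hydrogen moves, and no two atoms that stand apart in the reactant end up bonded.

The other two ring bonds stay and change their order. C5-O7 rises to a double bond, which makes C5 the ketone carbon and O7 the ketone oxygen. The ethyl group and the difluorophenyl ring stay on C5 as the two groups of the ketone, and C5 no longer carries four different groups. C2-C1 rises to a double bond, which makes C2 the methylene end of the ketene and C1 its central carbon. The carbonyl oxygen on C1 stays where it was and becomes the oxygen of the ketene.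

How far a bond has come means the share that it has made of its change in Wiberg bond order between the path's two ends; energies are electronic, at B3LYP-D3(BJ)/def2-SVP, in the gas phase, counted from the minimum at the reactant end of the path. The barrier comes to 49.1 kcal/mol, the reaction energy to +22.8 kcal/mol. The saddle point in numbers: C2-C5 2.41 Å (bond order 0.28) and O7-C1 1.64 Å (bond order 0.58). At the saddle point the two breaking bonds have come 58% of their way on the mean; its class, 143 steps computed alike, has a median of 62%, with eight of ten from 55% to 68%: this step lies inside that span. Cut in two at their median reaction energy, +25.4 kcal/mol, these steps part so: the less uphill half has its saddle points at a median of 57%, the other half at 65%: in this class the bonds have come less far at the saddle points of the less uphill steps; this step is of the less uphill half. From class to class: of the 87 classes computed alike, the third whose median reaction energies are the most downhill (-107.9 kcal/mol to -31.5 kcal/mol) has its classes' saddle points at a median of 27%, the middle third 39%, the third at the uphill end (-9.5 kcal/mol to +39.7 kcal/mol) 51%; this step's class, at +25.4 kcal/mol, is of the last third; for related steps textbooks know this direction, the more downhill the earlier the saddle point, as the Hammond postulate. Within 7 points of the median of this step's class: there lie eight of ten or more of its steps, and so much a next step of the class has to allow for; less far the less uphill that next step is.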